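`Cl[c:2]1o[cH:7][cH:1][cH:6]1.COC(=O)[C:8](F)=[CH2:5]`

Both reactions join `Cl[c:2]1[cH:6][cH:1][cH:7]o1`, a furan ring with chlorine on C2, to a methyl ester of acrylic acid that carries a halogen on C8: `[CH2:5]=[C:8](F)C(=O)OC` in the fluoro member and `[CH2:5]=[C:8](Br)C(=O)OC` in the bromo member. The halogen is the one change. It stands directly on C8, an atom that gains a bond, and C8 also carries the ester group. At the other end of the alkene, C5 is an unsubstituted methylene carbon. Two bonds form, C2-C5 and C7-C8, and at the transition state the reacting atoms make a ring of six atoms; in both members the approach is endo and the ester carbonyl group is s-cis to the reacting double bond beside it.

From the structures alone, the forecaster reasoned that the difference between the members must come mostly from the electronic influence of the halogen. The forecaster pictured C8 with partial negative and radical-like character while the ester group pulled on it. Polarizable bromine should accommodate that build-up, and its weak donation would hardly touch the accepting orbital of the alkene. Fluorine was thought to donate strongly into the pi system and blunt the acceptor character of the ester; its compact lone pairs would also repel the density on C8. The forecaster judged that the preference of fluorine for a tetrahedral carbon would be felt only in part. The forecaster concluded that the bromo member would have the lower barrier, and it estimated the gap by which the two barriers would differ.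

Energies are given in electronic energy at ωB97M-V/def2-TZVP//B3LYP-D3(BJ)/def2-SVP in the gas phase, unless something else is named, and a barrier is counted from the separated molecules. On the direction of the halogen's effect, the blind forecast that the bromo member would have the lower barrier holds: the barrier in electronic energy above the separated molecules at ωB97M-V/def2-TZVP//B3LYP-D3(BJ)/def2-SVP in the gas phase for the fluoro member, 19.7 kcal/mol, is higher than that for the bromo member, 17.6 kcal/mol. The blind forecast of 1.5 kcal/mol for the gap by which the bromo member would lie below the other, both barriers taken in electronic energy above the separated molecules at ωB97M-V/def2-TZVP//B3LYP-D3(BJ)/def2-SVP in the gas phase, came out 0.6 kcal/mol too small, which counts as a hit. In the calculation, the barrier in electronic energy above the separated molecules at ωB97M-V/def2-TZVP//B3LYP-D3(BJ)/def2-SVP in the gas phase of the bromo member lies 2.1 kcal/mol below that of the fluoro member. The barrier in electronic energy above the separated molecules at B3LYP-D3(BJ)/def2-SVP in the gas phase for the bromo member, 13.4 kcal/mol, is lower than that for the fluoro member, 16.1 kcal/mol.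

Attention now turns to the transition state of each member. The charges are IAO charges and the bond orders are of Wiberg's kind, in the IAO basis, at B3LYP-D3(BJ)/def2-SVP. For C7-C8, the new bond at the carbon bearing the halogen, the share of its change in bond order that C7-C8 has made at the transition state of the fluoro member, 35%, is larger than that at the transition state of the bromo member, 29%. On C8 itself, the charge on C8 at the transition state of the fluoro member, 0.20 e, is more positive than that at the transition state of the bromo member, -0.16 e. For the other new bond, the two members are about the same in the share of its change in bond order that C2-C5 has made and the charge on C2, all at the transition state. Within the bromo member, C2-C5 is further along than C7-C8 at the transition state of the bromo member. As for the place on the path, the transition state is central in both members. Where the step ends, the reaction energy in electronic energy between the separate, relaxed molecules of the two sides at ωB97M-V/def2-TZVP//B3LYP-D3(BJ)/def2-SVP in the gas phase for the fluoro member, -17.0 kcal/mol, is higher than that for the bromo member, -18.6 kcal/mol. At the methylene end of the alkene, the charge on C5 at the transition state of the bromo member, -0.25 e, is more positive than that at the transition state of the fluoro member, -0.30 e.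

Does the charge on C5 go along with the barrier in this pair?

In this pair the lower barrier in electronic energy above the separated molecules at ωB97M-V/def2-TZVP//B3LYP-D3(BJ)/def2-SVP in the gas phase goes with the less negative charge on C5 at the transition state.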